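As drawn, `CC[c:5]1o[cH:9][cH:3][cH:7]1.C1COC([CH:6]=[O:8])O1>>CC[C@@:5]12O[C@@H:9]([CH:3]=[CH:7]1)[O:8][C@H:6]2C1OCCO1` joins a furan to an aldehyde. In `CC[c:5]1o[cH:9][cH:3][cH:7]1` the ethyl group sits on C5, a ring carbon that receives a new bond in this step, and C9 at the other end of the ring bears hydrogen. The partner `C1COC([CH:6]=[O:8])O1` offers C6, the aldehyde carbon, and O8, its oxygen; C6 also carries a five-membered ring with two oxygen atoms. Two bonds form, C5-C6 and C9-O8. The second member, with `CO[c:5]1[cH:7][cH:3][cH:9]o1` as the furan, has a methoxy group on C5 in place of the ethyl group, and the aldehyde is the same. The one change stands directly on a reacting atom.

From these structures the forecaster reasoned that electrons would flow from the furan to the carbonyl group. It reasoned that the barrier should fall as the furan became a better donor. The forecaster judged the ethyl group a weak donor, and it judged the methoxy group a strong one through its lone pair. Positive character would build on the furan side, and an oxygen on C5 should stabilise it better than an alkyl group. The forecaster concluded that the methoxy member would have the lower barrier, and that the gap would be distinct.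

Here the level is ωB97M-V/def2-TZVP//B3LYP-D3(BJ)/def2-SVP in the gas phase, energies are told in electronic energy and a barrier is measured from the separated molecules, save where something else is named. The blind forecast that the methoxy member would have the lower barrier does not hold: the barrier in electronic energy above the separated molecules at ωB97M-V/def2-TZVP//B3LYP-D3(BJ)/def2-SVP in the gas phase for the ethyl member, 18.0 kcal/mol, is lower than that for the methoxy member, 19.3 kcal/mol. On the size of the separation, the blind forecast of 3.0 kcal/mol for the gap by which the methoxy member would lie below the other, both barriers taken in electronic energy above the separated molecules at ωB97M-V/def2-TZVP//B3LYP-D3(BJ)/def2-SVP in the gas phase, came out 4.3 kcal/mol too large. Read from the ethyl member to the methoxy member, the barrier in electronic energy above the separated molecules at ωB97M-V/def2-TZVP//B3LYP-D3(BJ)/def2-SVP in the gas phase of the methoxy member lies 1.3 kcal/mol above that of the ethyl member.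

Each transition state can now be taken in turn. For what follows, by bond order is meant the Wiberg bond order in the IAO basis, by charge the IAO charge, at B3LYP-D3(BJ)/def2-SVP. The group stands on C5. The bond to ask about next is C5-C6, and then C9-O8. At the transition state of the ethyl member, C9-O8 is less advanced than C5-C6, and C5-C6 is further along than C9-O8 at the transition state of the methoxy member. Across the reacting atoms, the two members are about the same in the share of its change in bond order that C5-C6 has made, the share of its change in bond order that C9-O8 has made, the charge on C9, the charge on C6 and the charge on O8, all at the transition state. At C5, the charge on C5 at the transition state of the ethyl member, 0.17 e, is more negative than that at the transition state of the methoxy member, 0.34 e. As for the position along the path, the transition state is central in both members.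

The step ends in a bridged product in each member, and for that end point the reaction energy in electronic energy between the separate, relaxed molecules of the two sides at ωB97M-V/def2-TZVP//B3LYP-D3(BJ)/def2-SVP in the gas phase for the methoxy member, -5.7 kcal/mol, is lower than that for the ethyl member, -3.2 kcal/mol. For the level that supplied the geometries, the barrier in electronic energy above the separated molecules at B3LYP-D3(BJ)/def2-SVP in the gas phase for the ethyl member, 15.2 kcal/mol, and that for the methoxy member, 15.7 kcal/mol, are about the same.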